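`N#C[S@:4](=O)[O:2][CH2:5][C:6]#[CH:3]>>N#C[S@@:4](=O)([CH:3]=[C:6]=[CH2:5])=[O:2]`

`O=[S@:4](c1ccc(Cl)cc1)[O:2][CH2:5][C:6]#[CH:3]>>O=[S@@:4](c1ccc(Cl)cc1)([CH:3]=[C:6]=[CH2:5])=[O:2]`

The two reactions drawn here belong to one class: read from left to right, each is a [2,3] rearrangement of a propargyl sulfinate to an allenyl sulfone.

Single change between the two structures: the group on S4, which stands directly on an atom that gains a bond. The cyano member has a cyano group there, attached through its carbon; the 4-chlorophenyl member has a benzene ring attached there, with chlorine at the ring position opposite S4. The frame around that group is the same in both. Each reactant is a sulfinate ester: S4 carries a doubly bonded oxygen, the varied group and O2, and O2 leads on to the propargyl chain, a methylene C5 joined to the alkyne carbon C6, which is triple-bonded to the terminal carbon C3. The bond changes are the same in both reactions. C3-S4 forms and C5-O2 breaks, and the reacting atoms form a ring of five atoms at the transition state. Worth noting for later: C6-C5 rises to a double bond, O2-S4 rises to a double bond, and C3-C6 goes from triple to double as drawn. Each product is an allenyl sulfone: S4 holds two doubly bonded oxygens, O2 and the original one, plus the varied group and C3, and the allene chain C3, C6, C5 ends in a methylene at C5.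

The level B3LYP-D3(BJ)/def2-SVP and the gas phase apply to every barrier here; one set of geometries, from B3LYP-D3(BJ)/def2-SVP, serves both kinds of energy, and the harmonic frequencies come from there too; no lower barrier is named where the two lie within 1.0 kcal/mol; either member's barrier starts from the reactant at its lowest located minimum; zero-point-corrected means that the zero-point energy of the harmonic vibrations is added to the electronic energy.

In electronic energy the barrier is 38.9 kcal/mol for the cyano member and 32.5 kcal/mol for the 4-chlorophenyl member: the two lie 6.4 kcal/mol apart, and the 4-chlorophenyl member has the lower barrier.

The cyano member's barrier stands at 37.5 kcal/mol and the 4-chlorophenyl member's at 32.3 kcal/mol in the zero-point-corrected energy; the gap is 5.2 kcal/mol, and the lower barrier is the 4-chlorophenyl member's.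

Between electronic energy and the zero-point-corrected energy the two barriers move by -1.4 kcal/mol (the cyano member) and -0.2 kcal/mol (the 4-chlorophenyl member); the 4-chlorophenyl member's barrier less the cyano member's makes a gap of -6.4 kcal/mol before the change and of -5.2 kcal/mol after, a move of 1.2 kcal/mol.

Taking the counted pairs of the class together, 39 pairs of 33 reactions, the median size of a barrier's move is 0.7 kcal/mol, that of a gap's move 0.1 kcal/mol; 0.8 kcal/mol or less is the move of eight gaps in ten; 13 of the pairs have a gap that is called in electronic energy: in the zero-point-corrected energy the order is kept in 12 of these, turned round in none and too close to call in 1; this pair is among those counted.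

As for a further pair of this class, the gap in electronic energy stands for the gap in the zero-point-corrected energy, give or take 0.8 kcal/mol in eight cases of ten; a single barrier is another matter: its median move, 0.7 kcal/mol, is at least twice the gap's, 0.1 kcal/mol; what is counted is what the change of the kind of energy does to a pair's gap, not the error of the harmonic treatment.

This pair's gap moves by 1.2 kcal/mol, beyond the allowance of 0.8 kcal/mol; the pair's order holds: the 4-chlorophenyl member has the lower barrier in electronic energy and in the zero-point-corrected energy.

How often such an estimate holds was counted on some computed cases of the class; for further cases it may hold less often.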